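The 4-pyridyl member: `C[C@:8]1(c2ccncc2)[CH2:2][O:3][C:7]1=O>>C[C:8](c1ccncc1)=[C:7]=O.[CH2:2]=[O:3]`. The propyl member: `CCC[C@:8]1(C)[CH2:2][O:3][C:7]1=O>>CCC[C:8](C)=[C:7]=O.[CH2:2]=[O:3]`.

The two reactions shown share their class: either one, taken from left to right as drawn, is a [2+2] cycloreversion of a beta-lactone to a ketene and a carbonyl compound.

One change separates the two structures: the 4-pyridyl member has a 4-pyridyl group on C8, and the propyl member has a propyl group there. On the left-hand side of each reaction stands one molecule, a four-membered ring running C8, C2, O3, C7 and back to C8, with a carbonyl oxygen on C7 outside the ring. On the right-hand side stand two molecules: the ketene, made up of C8, C7 and the oxygen on C7 along with the groups on C8, and formaldehyde, made up of C2 and O3. The formaldehyde is identical in both reactions. For both members, C8-C2 breaks and O3-C7 breaks, and the ring is gone. C8-C7 rises to a double bond, and C2-O3 rises to a double bond. The changed group sits directly on C8, an atom whose bonds change, on both sides of the reaction. On the left, C8 is a ring carbon bonded to C2 and C7; on the right, it is the end carbon of the ketene. The 4-pyridyl group is attached through the ring carbon opposite its nitrogen, the propyl group through the end of its chain.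

One definition serves both members: right-hand side less left-hand side, taken between the separate, relaxed molecules of the two sides; the four numbers rest on the structures optimised in the gas phase; what is compared throughout is the electronic reaction energy at B3LYP-D3(BJ)/def2-SVP; reaction energies are ranked with their signs, the more negative being the lower, and not ranked at 1.0 kcal/mol or less apart.

In the gas phase, 33.9 kcal/mol is computed as the reaction energy of the 4-pyridyl member, 38.7 kcal/mol as that of the propyl member; the 4-pyridyl member's reaction energy is the lower of the two, by 4.8 kcal/mol.

The 4-pyridyl member's reaction energy in a conductor-like polarizable continuum model of acetonitrile amounts to 34.0 kcal/mol, the propyl member's to 39.4 kcal/mol; the difference comes to 5.4 kcal/mol, and the lower value belongs to the 4-pyridyl member.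

Subtracting the 4-pyridyl member's reaction energy from the propyl member's gives the energy of a formal exchange: the propyl member's reaction forwards, the 4-pyridyl member's backwards.

The step from the gas phase to the conductor-like model of acetonitrile changes the reaction energy of the 4-pyridyl member by +0.1 kcal/mol and that of the propyl member by +0.7 kcal/mol; the difference was +4.8 kcal/mol and becomes +5.4 kcal/mol: a change of 0.6 kcal/mol.

For this class the count runs over 170 pairs, which draw on 138 reactions: a pair's difference changes by a median of 0.5 kcal/mol, against 0.4 kcal/mol for a reaction energy alone, both as sizes; in eight pairs out of ten the change is 1.0 kcal/mol or less; ranking is possible in the gas phase for 136 pairs: in the conductor-like model of acetonitrile the ranking comes out the same in 129, opposite in none, too close to call in 7; this pair was itself counted.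

Given a further pair from this class, no correction is applied: the difference in the gas phase is taken over in the conductor-like model of acetonitrile, and eight times out of ten that misses by 1.0 kcal/mol or less; of the 136 ranked pairs the ranking survives in 129; for a single reaction energy the median shift, 0.4 kcal/mol, is not above the 0.5 kcal/mol by which a difference changes; what is measured is the change of medium, not the error of the continuum model.

For this pair the rule is off by 0.6 kcal/mol, a miss within the 1.0 kcal/mol that covers eight pairs in ten; and the 4-pyridyl member keeps the lower reaction energy from the gas phase to the conductor-like model of acetonitrile.

How often such an estimate holds was counted on some computed cases of the class; for further cases it may hold less often.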